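Groups sit on all three of the reacting carbon and nitrogen atoms of `[H]/N=[CH:4]/[O:9]/[C:6](C)=[N:8]/O>>[H]/N=[CH:4]/[N:8](O)[C:6](C)=[O:9]`: C4 bears one hydrogen and a double bond to an imine nitrogen that carries a hydrogen of its own, C6 bears a methyl group, and N8 bears a hydroxyl group. The bonds that change in this step: a carbon-nitrogen bond forms, a carbon-oxygen bond breaks, a carbon-oxygen single bond becomes a double bond and a carbon-nitrogen double bond becomes a single bond; the members of its class, steps that start from one molecule, drawn from two public data sets and recomputed here, share this pattern. The sorting looks at the changing bonds and at which of them share an atom, at nothing beyond in the molecule; the members hold up to 9 non-hydrogen atoms. The reactant is an open chain in which O9 bridges C4 and C6, and a double bond joins C6 to N8. N8 stands two bonds from O9 and three from C4. The unit made up of C4, its hydrogen and the imine nitrogen passes from O9 to N8 within the one molecule, and the product is an isomer of the reactant. C4-N8 forms and C4-O9 breaks; C6-O9 rises to a double bond and C6-N8 drops to a single bond. At the saddle point the reacting atoms C4, N8, C6 and O9 form a ring of four atoms. New in the product are the carbonyl group at C6, whose oxygen O9 is now terminal, and the bond from N8 to C4, which leaves N8 bearing C4, C6 and the hydroxyl group. Measured from the minimum at the reactant end of the path, the two barriers share one level, B3LYP-D3(BJ)/def2-SVP in the gas phase, which also gave geometries and harmonic frequencies; in this class one molecule passes through the saddle point. A barrier with zero-point energy is the electronic barrier plus the change in the energy that vibrations retain at absolute zero. In electronic energy the barrier is 39.9 kcal/mol, with zero-point energy 38.2 kcal/mol: this step's correction comes to -1.7 kcal/mol. Over 46 counted steps of the class: a median correction of -2.1 kcal/mol, -3.1 kcal/mol to -1.1 kcal/mol for four in five; this step's correction lies inside that range. To estimate a further step of this class, take 2.1 kcal/mol off its electronic barrier and expect to be within 1.0 kcal/mol, as for at least four in five counted steps. Tried on this step: 39.9 kcal/mol with 2.1 kcal/mol taken off comes to 37.8 kcal/mol; the calculation gives 38.2 kcal/mol: 0.4 kcal/mol off, inside the margin.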